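I start with what the drawing shows. The diene `C/[CH:4]=[CH:1]/[CH:7]=[CH:5]/Cl` carries a methyl group on C4 and a chlorine on C5. Its partner `O=C/[CH:3]=[CH:8]/Cl` carries an aldehyde group on C3 and a chlorine on C8. C4-C3 forms and C5-C8 forms, so a six-membered ring closes. C1-C7 rises to a double bond. C4-C1, C7-C5 and C3-C8 each drop to a single bond. The product is `C[C@H]1C=C[C@@H](Cl)[C@H](Cl)[C@H]1C=O`.

Now the expectation from the structures alone. The forecaster reasoned that the aldehyde group would pull electron density from the alkene and help the addition. It thought that the chlorine on C8 would work against that pull. The forecaster expected the meeting of two chlorine-bearing carbons at C5-C8 to cost something at the saddle point. The methyl group was thought to be a weak helper. For the reaction energy, the forecaster argued that trading two pi bonds for two sigma bonds should release plenty of energy, and it expected the four neighbouring substituents on the new ring to take some of that back.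

I need a convention before any energy: barriers are counted from the separated molecules; unless something else is named they are given in electronic energy, in the gas phase, at ωB97M-V/def2-TZVP//B3LYP-D3(BJ)/def2-SVP. For the endo saddle point, with the aldehyde group s-cis to the C3-C8 double bond, I get a barrier in electronic energy above the separated molecules at ωB97M-V/def2-TZVP//B3LYP-D3(BJ)/def2-SVP in the gas phase that comes to 17.8 kcal/mol. On the climb: the blind forecast of 22.0 kcal/mol for the barrier in electronic energy above the separated molecules at ωB97M-V/def2-TZVP//B3LYP-D3(BJ)/def2-SVP in the gas phase was 4.2 kcal/mol too high. The other side of the step shows a reaction energy of -42.7 kcal/mol in electronic energy between the separate, relaxed molecules of the two sides at ωB97M-V/def2-TZVP//B3LYP-D3(BJ)/def2-SVP in the gas phase. The blind forecast of -33.0 kcal/mol for the reaction energy in electronic energy between the separate, relaxed molecules of the two sides at ωB97M-V/def2-TZVP//B3LYP-D3(BJ)/def2-SVP in the gas phase was 9.7 kcal/mol too high.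

Next, the kind of energy. I move one term at a time. With vibrations in their ground state, going from electronic energy to electronic energy with zero-point energy at B3LYP-D3(BJ)/def2-SVP in the gas phase raises the barrier, counted from the separated molecules, by 1.8 kcal/mol. With thermal terms, going from electronic energy to enthalpy at B3LYP-D3(BJ)/def2-SVP in the gas phase moves the barrier, counted from the separated molecules, by 0.9 kcal/mol, which counts as about the same. The free energy of activation is the free-energy difference between the saddle point and the chosen starting point, and it is the quantity that enters a rate expression. Here going from electronic energy to free energy (harmonic, 1 atm) at B3LYP-D3(BJ)/def2-SVP in the gas phase raises the barrier, counted from the separated molecules, by 15.6 kcal/mol. With the low modes treated and the standard state changed, the calculation yields a barrier in free energy (low modes after Grimme, 1 M) above the separated molecules at ωB97M-V/def2-TZVP//B3LYP-D3(BJ)/def2-SVP in the gas phase that comes to 31.9 kcal/mol.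

Last question: from where do I count? The two partners can form a complex, and from that zero I find a barrier in electronic energy above the complex of the two partners at ωB97M-V/def2-TZVP//B3LYP-D3(BJ)/def2-SVP in the gas phase that comes to 19.3 kcal/mol.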